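`C1C[N+:1]([O-:8])=[CH:6]C1.C/[CH:7]=[CH:4]/C=O`

What does exchanging the formyl group on C4 for a methyl group do to the barrier and to the transition state of this cycloaddition of a cyclic nitrone to an alkene?

The formyl member is drawn as `C1C[N+:1]([O-:8])=[CH:6]C1.C/[CH:7]=[CH:4]/C=O>>C[C@@H:7]1[O:8][N:1]2CCC[C@H:6]2[C@H:4]1C=O`, and the methyl member as `C1C[N+:1]([O-:8])=[CH:6]C1.C/[CH:4]=[CH:7]/C>>C[C@@H:4]1[C@@H:6]2CCC[N:1]2[O:8][C@H:7]1C`. Both start from the same five-membered ring `[O-:8][N+:1]1=[CH:6]CCC1`, in which C6 is doubly bonded to N1 and N1 carries O8. The alkene carbons are C4 and C7. C6-C4 forms and O8-C7 forms, and the product holds a new ring of five atoms: C6, N1, O8, C7 and C4. C6-N1 and C4-C7 each drop to a single bond. C7 bears a methyl group in both members. The group that varies stands on C4, an atom that gains a bond: formyl in `C/C=C/C=O`, methyl in `C/C=C/C`.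

The forecaster reasoned that a formyl group conjugated with the alkene would withdraw electron density and lower the empty orbital of the alkene. That orbital should then lie closer to the filled orbital of the nitrone, and that narrower gap should give a stronger interaction at the transition state. The forecaster expected two methyl groups to make the alkene electron-rich and the interaction with the nitrone weaker. The forecaster concluded that the formyl member would have the lower barrier by a clear margin.

The setting, unless another is named: electronic energy, ωB97M-V/def2-TZVP//B3LYP-D3(BJ)/def2-SVP, the gas phase, with a barrier measured from the separated molecules. Turning to the barriers, the blind forecast that the formyl member would have the lower barrier holds: the barrier in electronic energy above the separated molecules at ωB97M-V/def2-TZVP//B3LYP-D3(BJ)/def2-SVP in the gas phase for the formyl member, 4.2 kcal/mol, is lower than that for the methyl member, 14.5 kcal/mol. In the calculation, the barrier in electronic energy above the separated molecules at ωB97M-V/def2-TZVP//B3LYP-D3(BJ)/def2-SVP in the gas phase of the formyl member lies 10.3 kcal/mol below that of the methyl member. The blind forecast of 5.0 kcal/mol for the gap by which the formyl member would lie below the other, both barriers taken in electronic energy above the separated molecules at ωB97M-V/def2-TZVP//B3LYP-D3(BJ)/def2-SVP in the gas phase, came out 5.3 kcal/mol too small.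

Now each transition state, taken one bond at a time. Bond orders are Wiberg bond orders in the IAO basis, at B3LYP-D3(BJ)/def2-SVP. The varied group stands on C4. The bond to ask about next is C6-C4. On length, C6-C4 at the transition state of the methyl member, 2.17 Å, is shorter than that bond at the transition state of the formyl member, 2.25 Å. In bond order, the share of its change in bond order that C6-C4 has made at the transition state of the formyl member, 36%, is smaller than that at the transition state of the methyl member, 42%. Then comes O8-C7, the bond that joins the nitrone oxygen to the carbon with the methyl group common to both members. O8-C7 at the transition state of the formyl member, 1.86 Å, is shorter than that bond at the transition state of the methyl member, 2.06 Å. On the bond-order side, the share of its change in bond order that O8-C7 has made at the transition state of the formyl member, 54%, is larger than that at the transition state of the methyl member, 39%. At the transition state of the methyl member, C6-C4 and O8-C7 are about equally far along. For the place of these saddle points on the path, the transition state is central in both members.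

The path ends in the product. The reaction energy in electronic energy between the separate, relaxed molecules of the two sides at ωB97M-V/def2-TZVP//B3LYP-D3(BJ)/def2-SVP in the gas phase for the methyl member, -33.0 kcal/mol, is lower than that for the formyl member, -28.7 kcal/mol. A second pair of barriers belongs beside the first: the barrier in electronic energy above the separated molecules at B3LYP-D3(BJ)/def2-SVP in the gas phase for the formyl member, 0.2 kcal/mol, is lower than that for the methyl member, 9.4 kcal/mol.

And the C6-C4 distance at the transition state: how does it go with the barrier?

In this pair the lower barrier in electronic energy above the separated molecules at ωB97M-V/def2-TZVP//B3LYP-D3(BJ)/def2-SVP in the gas phase goes with the longer C6-C4 distance at the transition state.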